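`[CH2:4]=[S+:3][O-:7].COC(=O)[CH:5]=[CH2:6]>>COC(=O)[C@H:5]1[O:7][S:3][CH2:4][CH2:6]1`

`[CH2:4]=[S+:3][O-:7].CO[CH:5]=[CH2:6]>>CO[C@@H:5]1[O:7][S:3][CH2:4][CH2:6]1`

One class holds both reactions shown: taken from left to right as drawn, either one is a 1,3-dipolar cycloaddition of a sulfine (a thiocarbonyl oxide) to an alkene.

Same in the methoxycarbonyl member and the methoxy member: the left-hand side holds the sulfine, with C4 double-bonded to S3, the formal plus charge on S3 and the formal minus charge on O7. Beside it stands an alkene with its double bond between C6, a bare methylene end, and C5. The right-hand side of each is one neutral ring of five atoms, running O7, S3, C4, C6, C5 and back to O7. Two new bonds appear there, for both members: C4-C6 and O7-C5. C4-S3 drops to a single bond, C6-C5 drops to a single bond, and both formal charges are gone. The one changed group is the substituent on C5: methoxycarbonyl in one member, methoxy in the other. It sits directly on C5, an atom whose bonds change: on the left an alkene carbon, on the right the ring carbon bonded to O7.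

Both reaction energies are defined alike: the difference between the separate, relaxed molecules of the two sides, with the left-hand side subtracted; two reaction energies within 1.0 kcal/mol of each other are too close to call; otherwise the more negative one is named as the lower; what is compared throughout is the electronic reaction energy at B3LYP-D3(BJ)/def2-SVP; the structures of reactants and products were optimised once, in the gas phase, and both media use them.

In the gas phase, -43.6 kcal/mol is computed as the reaction energy of the methoxycarbonyl member, -50.5 kcal/mol as that of the methoxy member; the methoxy member's reaction energy is the lower of the two, by 6.9 kcal/mol.

Taken in a conductor-like polarizable continuum model of toluene, the reaction energy is -42.3 kcal/mol in the methoxycarbonyl member's case and -48.9 kcal/mol in the methoxy member's, so that the methoxy member lies 6.6 kcal/mol lower.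

Run the methoxy member's reaction forwards and the methoxycarbonyl member's backwards, on paper: the energy of that exchange is the methoxy member's reaction energy less the methoxycarbonyl member's.

From the gas phase to the conductor-like model of toluene, +1.3 kcal/mol is the shift of the methoxycarbonyl member's reaction energy and +1.6 kcal/mol that of the methoxy member's; with its sign, the difference is -6.9 kcal/mol before and -6.6 kcal/mol after the change, 0.3 kcal/mol apart.

In this class, where 480 pairs of 376 reactions are counted, by size, reaction energies shift by 1.8 kcal/mol in the median and differences change by 0.3 kcal/mol; eight in ten differences change by no more than 0.5 kcal/mol; a lower member is named in the gas phase in 374 pairs; in the conductor-like model of toluene that member stays lower in 364, gives way in none, and the call is too close in 10; this pair is part of that count.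

Looking ahead to the next pair of this class, take the difference in the conductor-like model of toluene to be its value in the gas phase: within 0.5 kcal/mol of that value eight times out of ten; of the 374 ranked pairs the ranking survives in 364; for a single reaction energy the median shift is 1.8 kcal/mol, two times the difference's 0.3 kcal/mol or more; agreement between the two settings is counted; the accuracy of the continuum model is a separate matter.

Carried over unchanged, this pair's difference would be off by 0.3 kcal/mol, within the 0.5 kcal/mol allowed; in the gas phase as in the conductor-like model of toluene, the lower reaction energy belongs to the methoxy member.

How often such an estimate holds was counted on some computed cases of the class; for further cases it may hold less often.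

Oxidised sulfur needs a larger basis than def2-SVP. B3LYP-D3(BJ)/def2-SVP puts the gas-phase reaction energies too low: on the same geometries ωB97M-V/def2-TZVP gives -34.5 kcal/mol for the methoxycarbonyl member and -41.0 kcal/mol for the methoxy member.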